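`C1CC([CH2:4]/[CH:6]=[CH:1]\[CH:11]=[CH:3]/[CH:8]=[CH2:10])C1>>C1CC(/[CH:4]=[CH:6]/[CH:1]=[CH:11]\[CH:3]=[CH:8]/[CH3:10])C1`

`Fc1cc(F)cc([CH2:4]/[CH:6]=[CH:1]\[CH:11]=[CH:3]/[CH:8]=[CH2:10])c1>>Fc1cc(F)cc(/[CH:4]=[CH:6]/[CH:1]=[CH:11]\[CH:3]=[CH:8]/[CH3:10])c1`

Each of the two reactions drawn here, read from left to right, is a [1,7]-sigmatropic hydrogen shift.

Same in both, the cyclobutyl member and the 3,5-difluorophenyl member: a seven-carbon chain, read off in order as C4, C6, C1, C11, C3, C8, C10. Double bonds are drawn at C6-C1, C11-C3 and C8-C10. C4 is a saturated carbon carrying two hydrogens, one of them H4, and C10 is a methylene end. Note to self, the drawn change is identical for the two: H4-C4 breaks and H4-C10 forms, so H4 ends up at the opposite end of the chain. The double bonds shift along with it. C4-C6, C1-C11 and C3-C8 each rise to a double bond; C6-C1, C11-C3 and C8-C10 each drop to a single bond.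

The one thing changed is the group on C4. It sits directly on a reacting atom: C4 is the carbon whose bond to H4 breaks. The cyclobutyl group is a saturated ring of four carbons. The 3,5-difluorophenyl group is a benzene ring with fluorine on both positions meta to its point of attachment.

Products: each keeps its group on C4, now an alkene carbon at the head of three conjugated double bonds, C4-C6, C1-C11 and C3-C8. C10 ends up as a methyl group.

The numbers compared are electronic energies at B3LYP-D3(BJ)/def2-SVP; no structure is optimised anew in the solvent model: the geometries are the gas-phase ones; the two barriers have the same kind of zero: the reactant at its lowest located minimum; gaps of 1.0 kcal/mol or less are left uncalled.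

In the gas phase, the cyclobutyl member has a barrier of 20.7 kcal/mol and the 3,5-difluorophenyl member one of 18.1 kcal/mol: the two lie 2.6 kcal/mol apart, and the 3,5-difluorophenyl member has the lower barrier.

In a conductor-like polarizable continuum model of acetonitrile the barrier is 21.3 kcal/mol for the cyclobutyl member and 18.8 kcal/mol for the 3,5-difluorophenyl member, a gap of 2.5 kcal/mol with the 3,5-difluorophenyl member as the lower.

From the gas phase to the conductor-like model of acetonitrile the cyclobutyl member's barrier moves by +0.6 kcal/mol and the 3,5-difluorophenyl member's by +0.7 kcal/mol; with its sign, as the 3,5-difluorophenyl member's barrier less the cyclobutyl member's, the gap reads -2.6 kcal/mol and then -2.5 kcal/mol: a move of 0.1 kcal/mol.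

Taking the counted pairs of the class together, 164 pairs of 66 reactions, barriers move by 0.5 kcal/mol in the median, gaps by 0.1 kcal/mol, each taken without its sign; in eight of ten pairs the gap moves by 0.5 kcal/mol at most; of the 102 pairs whose gap is called in the gas phase, the order in the conductor-like model of acetonitrile is the same in 95, the reverse in none and too close to call in 7; this pair is among those counted.

Turning to a further pair of the class, what the gap is in the gas phase serves as the estimate in the conductor-like model of acetonitrile, and eight of ten stay within 0.5 kcal/mol of that; the barriers themselves move at least twice as far: 0.5 kcal/mol in the median against 0.1 kcal/mol; what is counted is what the change of medium does to a pair's gap, not the error of the continuum model.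

Here the gap moves by 0.1 kcal/mol, which is within the allowance of 0.5 kcal/mol; and the order stands: the lower barrier is the 3,5-difluorophenyl member's in the gas phase and in the conductor-like model of acetonitrile.

How often such an estimate holds was counted on some computed cases of the class; for further cases it may hold less often.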